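`C/[CH:7]=[N+:8](/C)[O-:6].c1cc(C[C:3]#[CH:9])co1>>C[C@H:7]1[N:8](C)[O:6][C:3](Cc2ccoc2)=[CH:9]1`

`C/[CH:7]=[N+:8](/C)[O-:6].COC(=O)OC[C:3]#[CH:9]>>COC(=O)OC[C:3]1=[CH:9][C@H:7](C)[N:8](C)[O:6]1`

As drawn, from left to right, either reaction is a 1,3-dipolar cycloaddition of a nitrone to an alkyne.

Notes to self: the nitrone is the same in the 3-furyl member and the methoxycarbonyloxy member, and so is the alkyne end it meets. The nitrone is a chain of three atoms. C7 carries a methyl and a hydrogen and is double-bonded to N8; N8 carries a methyl and the formal plus charge; O6 sits at the end with the formal minus charge. The partner in each member is a terminal alkyne: C9 carries hydrogen, C3 carries a methylene, and C9-C3 is the triple bond.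

Two bonds form, C7-C9 and O6-C3, and none is drawn as breaking. C7-N8 drops to a single bond, and C9-C3 is drawn as a double bond in the product.

The one change is the group on that methylene. In the 3-furyl member, it is a furan ring, joined through a ring carbon that has no bond to the ring oxygen. In the methoxycarbonyloxy member, it is a carbonate joined through oxygen, with a methyl on its far oxygen. Either group sits one carbon away from C3, a reacting atom.

Each product is a five-membered ring of O6, C3, C9, C7 and N8, with the double bond between C3 and C9. The methylene and its group stay on C3.

Electronic energy and the level B3LYP-D3(BJ)/def2-SVP apply to every barrier here; a gap is called only where it is larger than 1.0 kcal/mol; a barrier means, for both members, the height above the separated molecules; the geometries come from the gas phase for both media. The barriers in the gas phase are 7.5 kcal/mol for the 3-furyl member and 5.7 kcal/mol for the methoxycarbonyloxy member; the gap is 1.8 kcal/mol, and the lower barrier is the methoxycarbonyloxy member's. In a conductor-like polarizable continuum model of toluene one finds a barrier of 10.3 kcal/mol for the 3-furyl member and of 8.1 kcal/mol for the methoxycarbonyloxy member; between the two lies a gap of 2.2 kcal/mol, the methoxycarbonyloxy member being the lower. With the change of medium the 3-furyl member's barrier moves by +2.8 kcal/mol and the methoxycarbonyloxy member's by +2.4 kcal/mol; the gap between the two, counted as the methoxycarbonyloxy member's barrier less the 3-furyl member's, changes from -1.8 kcal/mol to -2.2 kcal/mol, by 0.4 kcal/mol. With 334 pairs of 339 reactions of this class counted, a gap moves by 0.2 kcal/mol in the median where a barrier moves by 2.2 kcal/mol (sizes alone), and by 0.5 kcal/mol or less in eight pairs of ten; counted over the 224 pairs whose gap is called in the gas phase: the same order in the conductor-like model of toluene in 210, the other order in none, too close to call in 14; this pair is one of those counted. If a further pair of this class is in question, take the gap in the gas phase as the estimate of the gap in the conductor-like model of toluene, usually to within 0.5 kcal/mol; a barrier by itself moves by 2.2 kcal/mol in the median, at least twice as far as a gap (0.2 kcal/mol); these numbers are on the change of medium alone, not on how true the continuum model is. Worked on this pair: a move of 0.4 kcal/mol, within the allowance of 0.5 kcal/mol; the order of the two holds, with the methoxycarbonyloxy member the lower in the gas phase as in the conductor-like model of toluene.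

How often such an estimate holds was counted on some computed cases of the class; for further cases it may hold less often.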